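`C[B:8](C)[C@H:4]1[CH:6]=[CH:7][CH:1]=[C:5]1C1CC1>>C[B:8](C)[C@@H:6]1[CH:4]=[C:5](C2CC2)[CH:1]=[CH:7]1`

`C[B:8](C)[C@H:4]1[CH:6]=[CH:7][CH:1]=[C:5]1c1ccc(Br)cc1>>C[B:8](C)[C@@H:6]1[CH:4]=[C:5](c2ccc(Br)cc2)[CH:1]=[CH:7]1`

Each of the two reactions drawn here, read from left to right, is a [1,5]-sigmatropic shift of a boryl group around a cyclopentadiene ring.

One group separates the two drawings: the substituent on C5, a cyclopropyl group in the cyclopropyl member and a 4-bromophenyl group in the 4-bromophenyl member. The cyclopropyl group is a three-carbon ring joined through one of its carbons. The 4-bromophenyl group is a benzene ring joined through one carbon, with bromine on the carbon opposite. Everything else is shared. Each reactant is a cyclopentadiene with a dimethylboryl group on its one saturated ring carbon, C4. Going round the ring from there: C4, C6, C7, C1, C5, and back to C4, with double bonds C6-C7 and C1-C5. In both members B8-C6 forms and B8-C4 breaks, in the same step. C4-C5 rises to a double bond, C7-C1 rises to a double bond, C6-C7 drops to a single bond, and C1-C5 drops to a single bond. C4 and C6 each keep their hydrogen. The changed group stands next to a reacting atom: C5 is bonded directly to C4, the carbon that gives up boron, and reaches C6 through C4. C5 has no bond to boron on either side of the arrow. Each product is again a cyclopentadiene, with the dimethylboryl group on C6, now the saturated ring carbon, and the varied group still on C5.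

No structure is optimised anew for either level: the geometries are those of B3LYP-D3(BJ)/def2-SVP; the two barriers have one kind of zero: the reactant at its lowest located minimum; gaps of 1.0 kcal/mol or less are left uncalled; the numbers compared are electronic energies in the gas phase.

At B3LYP-D3(BJ)/def2-SVP the calculation gives 3.6 kcal/mol for the cyclopropyl member and 4.8 kcal/mol for the 4-bromophenyl member; the gap is 1.2 kcal/mol, and the lower barrier is the cyclopropyl member's.

At B3LYP-D3(BJ)/def2-TZVP the barrier is 4.3 kcal/mol for the cyclopropyl member and 5.5 kcal/mol for the 4-bromophenyl member: the cyclopropyl member has the lower one, by 1.2 kcal/mol.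

From B3LYP-D3(BJ)/def2-SVP to B3LYP-D3(BJ)/def2-TZVP the cyclopropyl member's barrier moves by +0.7 kcal/mol and the 4-bromophenyl member's by +0.7 kcal/mol; the gap, the 4-bromophenyl member's barrier less the cyclopropyl member's, stays at +1.2 kcal/mol: no move, to the tenth.

Across 71 counted pairs of 53 reactions in this class, 0.8 kcal/mol is the median size of a barrier's move and 0.2 kcal/mol that of a gap's; eight of ten gaps move by 0.5 kcal/mol or less; where the gap is called at B3LYP-D3(BJ)/def2-SVP, in 45 pairs, the order holds at B3LYP-D3(BJ)/def2-TZVP in 38, turns in none and is too close to call in 7; the count holds this pair too.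

When a further pair of the class is taken up, take the gap at B3LYP-D3(BJ)/def2-SVP as the estimate of the gap at B3LYP-D3(BJ)/def2-TZVP, usually to within 0.5 kcal/mol; a barrier by itself moves by 0.8 kcal/mol in the median, at least twice as far as a gap (0.2 kcal/mol); how true either level is lies outside these numbers.

Worked on this pair: a move of 0.0 kcal/mol, within the 0.5 kcal/mol that eight of ten keep; the order of the two holds, with the cyclopropyl member the lower at B3LYP-D3(BJ)/def2-SVP as at B3LYP-D3(BJ)/def2-TZVP.

How often such an estimate holds was counted on some computed cases of the class; for further cases it may hold less often.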